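`C/[N+:6]([CH2-:1])=[CH:5]\C#N.C1CC1[C:2]#[CH:7]`

Which bonds have to be made and broken among C1, C2, C5 and C7 in `C/[N+:6]([CH2-:1])=[CH:5]\C#N.C1CC1[C:2]#[CH:7]>>C[N:6]1[CH2:1][C:2](C2CC2)=[CH:7][C@@H:5]1C#N`, and what sits at each of these atoms?

The step drawn here, read from left to right, is a 1,3-dipolar cycloaddition of an azomethine ylide to an alkyne.

The bonds to be made are C5-C7 and C1-C2, and no pair of bonded atoms comes apart. The left side holds two molecules. The ylide is a chain of C1, N6 and C5: C1 is a methylene end with a formal negative charge, N6 carries a formal positive charge and a methyl group, and C5 stands in a double bond to N6 and carries one hydrogen and a cyano group. The alkyne has its triple bond between C7 and C2; C7 is the terminal carbon with one hydrogen, and C2 carries a cyclopropyl group. The right side is one neutral molecule built on a five-membered ring of N6, C1, C2, C7 and C5. In this ring, C7 and C2 are joined by a double bond, and N6 has only single bonds, one of them to C5. C5 is now a stereocentre, drawn in one configuration, with four different neighbours: N6, C7, the cyano carbon and a hydrogen.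

Both levels are run on one set of geometries, from B3LYP-D3(BJ)/def2-SVP; electronic energies in the gas phase are used throughout; reaction energies are differences between the separate, relaxed molecules of the two sides.

From B3LYP-D3(BJ)/def2-SVP to B3LYP-D3(BJ)/def2-TZVP this step's reaction energy goes from -72.8 kcal/mol to -66.1 kcal/mol; that is a shift of +6.7 kcal/mol.

Over 482 counted steps of this class, the median shift is +7.2 kcal/mol, with eight of ten between +5.8 kcal/mol and +8.2 kcal/mol; this step is among those counted and lies inside that span.

With a further step of this class in hand, the estimate of the reaction energy at B3LYP-D3(BJ)/def2-TZVP is the value at B3LYP-D3(BJ)/def2-SVP plus 7.2 kcal/mol, allowing 1.4 kcal/mol, as far as that span reaches from the median; what the margin covers is the shift's spread among the counted steps, not the error of either level.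

For this step the rule yields -72.8 kcal/mol plus 7.2 kcal/mol, that is -65.6 kcal/mol, where B3LYP-D3(BJ)/def2-TZVP gives -66.1 kcal/mol, a gap of 0.5 kcal/mol, inside the margin. B3LYP-D3(BJ)/def2-TZVP puts this step's reaction energy too high: on the same geometries ωB97M-V/def2-TZVP gives -77.5 kcal/mol.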